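How high is the barrier of this step, and how far does the number differ from one level of theory to the next?

Start with the groups on and next to the reacting atoms in the reaction as drawn: `COC/[CH:2]=[CH:8]/[CH:9]=[CH2:7].COC(=O)C[CH:6]=[O:4]>>COC[C@H:2]1[CH:8]=[CH:9][CH2:7][O:4][C@H:6]1CC(=O)OC`. In the chain on the left, C2 stands at one end of the diene and carries a methoxymethyl group, while C7 at the other end is a methylene end. C8 and C9 lie between them and carry only hydrogen. In the second molecule, C6 is the aldehyde carbon, double-bonded to O4, and its neighbour is a methylene group leading to the methyl ester.

The step drawn here, read from left to right, is a hetero-Diels-Alder reaction of a diene with a heterodienophile.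

Two bonds form, C2-C6 and C7-O4. C2-C8 and C9-C7 each drop to a single bond, C8-C9 rises to a double bond, and C6-O4 drops to a single bond. The product is a six-membered ring containing O4, with the methoxymethyl group on C2 and the ester side chain on C6.

In the calculation, the saddle point and the minima on both sides were optimised at B3LYP-D3(BJ)/def2-SVP. At the saddle point the reacting atoms form a ring of six atoms, and the shape is endo. Each other level is a single point on those geometries.

How high is that saddle point? What separates the two sides in energy? And what happens to each number at another level?

What follows is electronic energy at B3LYP-D3(BJ)/def2-SVP in the gas phase, with each barrier counted from the separated molecules, wherever nothing else is named. On the level of the geometries themselves, the step has a barrier of 14.9 kcal/mol at B3LYP-D3(BJ)/def2-SVP in the gas phase, in electronic energy, above the separated molecules. Between its two ends lies a -29.8 kcal/mol reaction energy at B3LYP-D3(BJ)/def2-SVP in the gas phase, in electronic energy, between the separate, relaxed molecules of the two sides.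

Now keep the functional and change the basis set. This single point gives a barrier of 20.8 kcal/mol at B3LYP-D3(BJ)/def2-TZVP//B3LYP-D3(BJ)/def2-SVP in the gas phase, in electronic energy, above the separated molecules. For the two ends it gives a -20.5 kcal/mol reaction energy at B3LYP-D3(BJ)/def2-TZVP//B3LYP-D3(BJ)/def2-SVP in the gas phase, in electronic energy, between the separate, relaxed molecules of the two sides. In electronic energy in the gas phase, the change from B3LYP-D3(BJ)/def2-SVP to B3LYP-D3(BJ)/def2-TZVP//B3LYP-D3(BJ)/def2-SVP raises the barrier, counted from the separated molecules, by 5.9 kcal/mol.

Next, return to the first basis set and change the functional. Here the step has a barrier of 18.4 kcal/mol at ωB97X-D/def2-SVP//B3LYP-D3(BJ)/def2-SVP in the gas phase, in electronic energy, above the separated molecules. Its two ends are separated by a -35.3 kcal/mol reaction energy at ωB97X-D/def2-SVP//B3LYP-D3(BJ)/def2-SVP in the gas phase, in electronic energy, between the separate, relaxed molecules of the two sides. In electronic energy in the gas phase, the change from B3LYP-D3(BJ)/def2-SVP to ωB97X-D/def2-SVP//B3LYP-D3(BJ)/def2-SVP raises the barrier, counted from the separated molecules, by 3.5 kcal/mol. Outside that comparison, ωB97M-V/def2-TZVP, which benchmarks usually find more accurate, gives this step a barrier of 21.6 kcal/mol and a reaction energy of -29.5 kcal/mol on the same geometries.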